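Question: what happens, bond by bond, along the path of `N#CC[N:9]=[N+:8]=[N-:2].CCO[C:5]1=[CH:4]CCC1>>CCO[C@:5]12CCC[C@H:4]1[N:2]=[N:8][N:9]2CC#N`, and how high is the barrier on it?

Two new bonds form, N9-C5 and N2-C4. No atom leaves either partner: C5-C4 drops to a single bond, and N9-N8 drops to a single bond. In the azide, N9 is the nitrogen that carries the cyanomethyl group, N8 is the central nitrogen with the formal positive charge, and N2 is the terminal nitrogen with the formal negative charge. In the other partner, C5 carries the ethoxy group and no hydrogen, C4 carries one hydrogen, and both stand in a carbon ring of five atoms with three methylene groups. In the product, N9 is bonded to the carbon with the ethoxy group, and N2 to the carbon with the hydrogen. The product keeps the carbon ring and adds a second ring of five atoms, made up of N9, N8, N2, C4 and C5; the two rings share C5-C4. As drawn, the product has defined stereocentres at C5 and C4. The cyano group and the ethoxy group are carried through unchanged.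

As drawn, from left to right, this step is a 1,3-dipolar cycloaddition of an azide to an alkene.

Two conventions hold for the rest of this answer. What follows is electronic energy at B3LYP-D3(BJ)/def2-SVP in the gas phase, with each barrier counted from the complex of the two partners, wherever nothing else is named. Charges are IAO charges and bond orders are Wiberg bond orders in the IAO basis.

The atoms to look at are N9 and C5, and N2 and C4. In the calculation, once 1% of the stretch of the path in which the bonds change lies behind, the electronic energy at B3LYP-D3(BJ)/def2-SVP in the gas phase has come to 10.7 kcal/mol above the complex of the two partners; N9-C5 measures 2.66 Å (bond order 0.04), N2-C4 measures 2.53 Å (0.07).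

Where does the transition state lie on this stretch? The transition state comes at 33% of the stretch of the path in which the bonds change. The saddle point carries a barrier of 16.6 kcal/mol at B3LYP-D3(BJ)/def2-SVP in the gas phase, in electronic energy, above the complex of the two partners; beside it stands a barrier of 21.8 kcal/mol at ωB97M-V/def2-TZVP//B3LYP-D3(BJ)/def2-SVP in the gas phase, in electronic energy, above the complex of the two partners.

How far have the bond changes come there? Judged by how far the bond changes have come at the transition state, 30% on average (under 40% early, over 60% late), the transition state is early; the per cent of the stretch says where it lies on the way, which is another measure.

Which of the two new bonds has come further at that saddle point? At the transition state, N2-C4 is further along than N9-C5.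

Do N2-C4 and N9-C5 change together or one after the other? Along the path N2-C4 changes before N9-C5.

At what point of the stretch is each of them half changed? N2-C4 is half changed at 38% of the stretch of the path in which the bonds change, and N9-C5 is half changed at 67% of that stretch. The path has a single stage.

Now return to N9-C5 and N2-C4 beyond the saddle point. The calculation finds that once 97% of the stretch of the path in which the bonds change lies behind, the electronic energy at B3LYP-D3(BJ)/def2-SVP in the gas phase has come to 13.7 kcal/mol below the complex of the two partners; N9-C5 measures 1.64 Å (bond order 0.81), N2-C4 measures 1.48 Å (0.98).

From the point at 97% of that stretch the energy has 11.0 kcal/mol yet to fall to the minimum at the product end of the path. The step comes with a reaction energy of -24.7 kcal/mol at B3LYP-D3(BJ)/def2-SVP in the gas phase, in electronic energy, between the minima at the two ends of the path.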